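Look at what sits on the reacting atoms in `Clc1ccc([C:9]#[N+:4][S-:2])cc1.c1cc([C:6]#[CH:7])co1>>Clc1ccc(-[c:9]2[n:4][s:2][cH:7][c:6]2-c2ccoc2)cc1`. C9 carries a chlorophenyl ring and is bonded to N4, and N4 is bonded to S2, the end atom with the negative formal charge. In the alkyne, C6 carries a furan ring, and C7 at the open end carries a hydrogen.

As drawn, from left to right, this step is a 1,3-dipolar cycloaddition of a nitrile sulfide to an alkyne.

Two new bonds form, C9-C6 and S2-C7. The product carries a five-membered ring holding one nitrogen and one sulfur.

The forecaster judged the dipole soft and electron-rich, with a large sulfur at its end. It reasoned that the ring on the alkyne would activate the triple bond through conjugation. The forecaster expected the chlorophenyl group to help C9 act as the electrophilic end while sulfur delivered its lone pair. The forecaster assumed that the opposite pairing of ends would be slightly easier, so it expected this path to cost somewhat more than the intrinsic barrier of such dipoles. For the energy released, the forecaster reasoned that two sigma bonds and a stabilised ring would replace two pi bonds. It argued that the instability of the dipole should carry straight into the reaction energy.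

Now for numbers: what follows is electronic energy at ωB97M-V/def2-TZVP on geometries from B3LYP-D3(BJ)/def2-SVP in the gas phase wherever nothing else is named, with each barrier counted from the separated molecules. The calculation arrives at a barrier in electronic energy above the separated molecules at ωB97M-V/def2-TZVP//B3LYP-D3(BJ)/def2-SVP in the gas phase that comes to 10.3 kcal/mol. On the height of the climb, the blind forecast of 15.0 kcal/mol for the barrier in electronic energy above the separated molecules at ωB97M-V/def2-TZVP//B3LYP-D3(BJ)/def2-SVP in the gas phase came out 4.7 kcal/mol too high.

The two partners also sit together in a complex at the start of the path, and that gives a second place to count from. The same saddle point then stands at a barrier in electronic energy above the complex of the two partners at ωB97M-V/def2-TZVP//B3LYP-D3(BJ)/def2-SVP in the gas phase that comes to 18.3 kcal/mol.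

The gap between the two zeros can also be read at the level that made the geometries. Counted from the complex of the two partners the barrier in electronic energy at B3LYP-D3(BJ)/def2-SVP in the gas phase is 10.0 kcal/mol higher than counted from the separated molecules. One caution: in a basis of this size each partner borrows the other's basis functions once the two are close, which lowers the complex and the transition state by a few kcal/mol against the separated molecules (basis-set superposition).

A chemist can also keep the geometries and change the method that scores them. Across the methods, the barrier in electronic energy above the separated molecules in the gas phase, always with the saddle point and the minima on both sides as optimised at B3LYP-D3(BJ)/def2-SVP, comes to 6.8 kcal/mol at B3LYP-D3(BJ)/def2-SVP, 10.7 kcal/mol at M06-2X/6-311+G(d,p), 11.3 kcal/mol at M06-2X/6-31G(d), 10.1 kcal/mol at ωB97X-D/def2-SVP and 10.3 kcal/mol at ωB97M-V/def2-TZVP.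

Each method can then be held against the geometry's own level. Set against B3LYP-D3(BJ)/def2-SVP, M06-2X/6-311+G(d,p)//B3LYP-D3(BJ)/def2-SVP raises the barrier, counted from the separated molecules, by 3.9 kcal/mol, both in electronic energy in the gas phase. Next, set against B3LYP-D3(BJ)/def2-SVP, M06-2X/6-31G(d)//B3LYP-D3(BJ)/def2-SVP raises the barrier, counted from the separated molecules, by 4.5 kcal/mol, both in electronic energy in the gas phase. And set against B3LYP-D3(BJ)/def2-SVP, ωB97X-D/def2-SVP//B3LYP-D3(BJ)/def2-SVP raises the barrier, counted from the separated molecules, by 3.3 kcal/mol, both in electronic energy in the gas phase.

Where does the step lead? The step ends with a reaction energy in electronic energy between the minima at the two ends of the path at ωB97M-V/def2-TZVP//B3LYP-D3(BJ)/def2-SVP in the gas phase that comes to -78.0 kcal/mol. The geometry's own level gives a reaction energy in electronic energy between the minima at the two ends of the path at B3LYP-D3(BJ)/def2-SVP in the gas phase that comes to -67.9 kcal/mol. The step carries a reaction energy in electronic energy between the separate, relaxed molecules of the two sides at ωB97M-V/def2-TZVP//B3LYP-D3(BJ)/def2-SVP in the gas phase that comes to -86.0 kcal/mol. The blind forecast of -65.0 kcal/mol for the reaction energy in electronic energy between the separate, relaxed molecules of the two sides at ωB97M-V/def2-TZVP//B3LYP-D3(BJ)/def2-SVP in the gas phase came out 21.0 kcal/mol too high.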